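Groups at the reacting atoms, read off the drawing in `O=[C:8]=[CH:3]/[CH:6]=[CH:4]\[CH:2]=[CH:7]/Cl>>O=[C:8]1[CH:3]=[CH:6][CH:4]=[CH:2][C@H:7]1Cl`: C8 is the ketene carbon, doubly bonded to oxygen and to C3, and C7, at the other end of the chain, carries a chlorine and one hydrogen.

The step drawn here, read from left to right, is a six-electron ring closure of a dienylketene to a cyclohexa-2,4-dienone.

The reactant is an open chain of six carbons, running C8, C3, C6, C4, C2, C7, and C3, C6, C4 and C2 each carry one hydrogen. The product is a six-membered ring of those same carbons, with a ketone at C8. One new bond appears: C8-C7 forms and closes the ring. C8-C3 drops to a single bond, C3-C6 rises to a double bond, C6-C4 drops to a single bond, C4-C2 rises to a double bond, and C2-C7 drops to a single bond. C7 turns into a stereocentre with four different partners, drawn as one configuration.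

Each barrier stands above the minimum at the reactant end of the path; nothing was optimised in a solvent model: the gas-phase geometries are kept, and the energy in such a model is computed on them as they are; one level serves throughout, B3LYP-D3(BJ)/def2-SVP, and the energies are electronic.

The barrier of this step is 15.6 kcal/mol in the gas phase, 15.4 kcal/mol in a conductor-like polarizable continuum model of acetonitrile: the change of medium shifts the barrier by -0.2 kcal/mol.

Across the 67 steps counted in this class, this change of medium moves the barrier by -0.4 kcal/mol in the median; -0.5 kcal/mol to -0.1 kcal/mol covers eight of ten steps; this step is one of the counted; it lies within that span.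

For a further step that belongs to this class, take 0.4 kcal/mol off its barrier in the gas phase to estimate the one in the conductor-like model of acetonitrile, plus or minus 0.3 kcal/mol, the span's greatest distance from the median; the margin is as wide as the shift scatters in the class and says nothing of a model's accuracy; with 0.3 kcal/mol of margin on 0.4 kcal/mol, eight cases of ten share the sign of the shift, while its size runs from -0.5 kcal/mol to -0.1 kcal/mol.

Taking this step as the case, 15.6 kcal/mol less 0.4 kcal/mol is 15.2 kcal/mol, while the conductor-like model of acetonitrile gives 15.4 kcal/mol, a distance of 0.2 kcal/mol, inside the margin; with nothing taken off the gap would be the same, 0.2 kcal/mol.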